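On the board we have `CC(C)(c1ccco1)[C:2]#[CH:5].C1CO[BH:7]O1>>CC(C)(c1ccco1)[C:2](=[CH2:5])[B:7]1OCCO1`. Let us read the left-hand side group by group, beginning with the alkyne. The triple bond runs between C2 and C5. C5 is the terminal carbon and carries one hydrogen of its own. C2 carries no hydrogen. Its substituent is a carbon that holds two methyl groups and a furan ring, joined to that ring at the position next to the ring oxygen, so the carbon next to C2 bears no hydrogen at all. The second molecule is a five-membered ring made of two oxygen atoms, two carbon atoms and one boron atom. Its boron, B7, sits between the two oxygen atoms and has H7 as its third neighbour.

As drawn, from left to right, this step is a hydroboration of an alkyne by a free monomeric borane, boron and hydrogen adding to one side over four centres.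

Now we compare the two sides of the arrow. On the right, B7 sits on C2, the carbon that holds the substituent, and the former H7 sits on C5, which ends in two hydrogens. Reading across, C2-B7 forms, C5-H7 forms, and B7-H7 breaks. H7 starts on boron and ends on carbon, so it changes partners in this step. B7 ends up bonded to C2 and to its two ring oxygen atoms, three neighbours again. C2-C5 is drawn triple on the left and double on the right. The five-membered ring and the furan ring appear unchanged on the right. Two things stay open for us: the place of the transition state on the path and its height.

For the walk along the path, unless the sentence names something else, read every energy as electronic energy at B3LYP-D3(BJ)/def2-SVP in the gas phase and every barrier as measured from the complex of the two partners. The charges are IAO charges and the bond orders are of Wiberg's kind, in the IAO basis.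

We put our eyes on C2-B7, C5-H7 and B7-H7: 23% into the stretch of the path in which the bonds change, the electronic energy at B3LYP-D3(BJ)/def2-SVP in the gas phase stands at 27.9 kcal/mol above the complex of the two partners; C2-B7 is 2.18 Å long (bond order 0.22), C5-H7 is 2.15 Å long (0.01), B7-H7 is 1.21 Å long (0.89).

Where does the transition state lie? The transition state comes at 51% of the stretch of the path in which the bonds change. Is that transition state early or late? Judged by how far the bond changes have come at the transition state, 33% on average (under 40% early, over 60% late), the transition state is early; the per cent of the stretch says where it lies on the way, which is another measure. How high does it stand? The calculation gives a barrier that comes to 37.8 kcal/mol above the complex of the two partners, in electronic energy at B3LYP-D3(BJ)/def2-SVP in the gas phase. Beside it stands a barrier that comes to 39.8 kcal/mol above the complex of the two partners, in electronic energy at ωB97M-V/def2-TZVP//B3LYP-D3(BJ)/def2-SVP in the gas phase. The path has a single stage.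

The atom to watch now is H7, with its bonds to B7 and C5: 99% into the stretch of the path in which the bonds change, the electronic energy at B3LYP-D3(BJ)/def2-SVP in the gas phase stands at 7.0 kcal/mol below the complex of the two partners; C2-B7 is 1.52 Å long (bond order 0.92), C5-H7 is 1.11 Å long (0.90), B7-H7 is 2.00 Å long (0.04). At 99% of that stretch the path is not yet at its end: the energy there lies 36.8 kcal/mol above the minimum at the product end of the path. The calculation finds a reaction energy of -43.8 kcal/mol between the minima at the two ends of the path, in electronic energy at B3LYP-D3(BJ)/def2-SVP in the gas phase.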